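Reading the drawing first: `CC[C:5](=[O:8])/[C:4](C=O)=[C:1](/C)[O:2][SiH:9](C)C>>CC/[C:5]([O:8][SiH:9](C)C)=[C:4](\C=O)[C:1](C)=[O:2]`. Si9 sits on O2 and carries two methyl groups and a hydrogen. O2 sits on C1, which also carries a methyl group and is double-bonded to C4. C4 carries the formyl group and is joined to C5. C5 carries the ethyl group and the carbonyl oxygen O8.

The step drawn here, read from left to right, is a 1,5-shift of a silyl group between the two oxygens of a silyl enol ether of a 1,3-dicarbonyl compound.

Going left to right, O8-Si9 forms and O2-Si9 breaks. C5-C4 rises to a double bond and C1-O2 rises to a double bond, while O8-C5 drops to a single bond and C4-C1 drops to a single bond.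

The forecaster pictured silicon at the saddle point as pentacoordinate, bridging both oxygens. It reasoned that the formyl group on C4 should take up the negative charge building on the oxygen framework. It expected the small dimethylsilyl group to accommodate the expanded coordination easily. The shift should then run readily while still having a barrier.

The forecaster reasoned that the reaction energy should depend only on the place of the silyloxy group. It thought that electronic effects should nearly cancel between the two tetrasubstituted alkenes. It expected the ethyl group beside the silyloxy group in the product to cost slightly more than the methyl group in the reactant. It guessed that the product would lie slightly above the reactant.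

Now the count, with one convention up front: energies are given in electronic energy at ωB97M-V/def2-TZVP//B3LYP-D3(BJ)/def2-SVP in the gas phase, unless something else is named, and a barrier is counted from the reactant at its lowest located minimum. How high is the climb? The calculation finds a 4.9 kcal/mol barrier in electronic energy above the reactant at its lowest located minimum at ωB97M-V/def2-TZVP//B3LYP-D3(BJ)/def2-SVP in the gas phase. The blind forecast of 21.0 kcal/mol for the barrier in electronic energy above the reactant at its lowest located minimum at ωB97M-V/def2-TZVP//B3LYP-D3(BJ)/def2-SVP in the gas phase lies 16.1 kcal/mol over the calculated value.

The other starting point in play yields a 4.3 kcal/mol barrier in electronic energy above the minimum at the reactant end of the path at ωB97M-V/def2-TZVP//B3LYP-D3(BJ)/def2-SVP in the gas phase.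

How much does the level of theory move the number? With the saddle point and the minima on both sides kept as optimised at B3LYP-D3(BJ)/def2-SVP, the barrier in electronic energy above the reactant at its lowest located minimum in the gas phase comes to 5.3 kcal/mol at B3LYP-D3(BJ)/def2-SVP, 5.7 kcal/mol at M06-2X/def2-TZVP, 4.0 kcal/mol at PBE0-D3(BJ)/def2-TZVP, 5.1 kcal/mol at ωB97X-D/def2-TZVP and 4.9 kcal/mol at ωB97M-V/def2-TZVP. Each shift below is taken against the level that made the geometries. On the first comparison, in electronic energy in the gas phase, the change from B3LYP-D3(BJ)/def2-SVP to M06-2X/def2-TZVP//B3LYP-D3(BJ)/def2-SVP moves the barrier, counted from the reactant at its lowest located minimum, by 0.4 kcal/mol, which counts as about the same. On the second, in electronic energy in the gas phase, the change from B3LYP-D3(BJ)/def2-SVP to ωB97X-D/def2-TZVP//B3LYP-D3(BJ)/def2-SVP moves the barrier, counted from the reactant at its lowest located minimum, by 0.2 kcal/mol, which counts as about the same. On the third, in electronic energy in the gas phase, the change from B3LYP-D3(BJ)/def2-SVP to PBE0-D3(BJ)/def2-TZVP//B3LYP-D3(BJ)/def2-SVP lowers the barrier, counted from the reactant at its lowest located minimum, by 1.3 kcal/mol.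

Continuum models come last, one medium at a time. For the first medium, going from the gas phase to a conductor-like polarizable continuum model of toluene at B3LYP-D3(BJ)/def2-SVP, in electronic energy, moves the barrier, counted from the reactant at its lowest located minimum, by 0.2 kcal/mol, which counts as about the same, and going from the gas phase to the SMD (solvation model based on density) continuum model of toluene at B3LYP-D3(BJ)/def2-SVP, in electronic energy, moves the barrier, counted from the reactant at its lowest located minimum, by 0.2 kcal/mol, which counts as about the same. Switching medium, going from the gas phase to a conductor-like polarizable continuum model of acetonitrile at B3LYP-D3(BJ)/def2-SVP, in electronic energy, moves the barrier, counted from the reactant at its lowest located minimum, by 0.4 kcal/mol, which counts as about the same, and going from the gas phase to the SMD (solvation model based on density) continuum model of acetonitrile at B3LYP-D3(BJ)/def2-SVP, in electronic energy, moves the barrier, counted from the reactant at its lowest located minimum, by 0.6 kcal/mol, which counts as about the same.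

Where does the step lead? The step ends with a reaction energy in electronic energy between the minima at the two ends of the path at ωB97M-V/def2-TZVP//B3LYP-D3(BJ)/def2-SVP in the gas phase that comes to -1.1 kcal/mol. The step also comes with a reaction energy in electronic energy between the minima at the two ends of the path at B3LYP-D3(BJ)/def2-SVP in the gas phase that comes to -1.1 kcal/mol. It shows a reaction energy in electronic energy between the separate, relaxed molecules of the two sides at ωB97M-V/def2-TZVP//B3LYP-D3(BJ)/def2-SVP in the gas phase that comes to -0.4 kcal/mol. The blind forecast of 1.0 kcal/mol for the reaction energy in electronic energy between the separate, relaxed molecules of the two sides at ωB97M-V/def2-TZVP//B3LYP-D3(BJ)/def2-SVP in the gas phase lies 1.4 kcal/mol over the calculated value and counts as a hit.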